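The bonds to be made in `COC[N:4]=[N+:1]=[N-:3].CCC/[CH:2]=[CH:6]/C>>CCC[C@@H:2]1[N:4](COC)[N:1]=[N:3][C@H:6]1C` are N4-C2 and N3-C6. The step drawn here, read from left to right, is a 1,3-dipolar cycloaddition of an azide to an alkene. In the azide `COC[N:4]=[N+:1]=[N-:3]`, N4 carries the methoxymethyl group and stands at one end of the chain N4, N1, N3; N3 is the terminal nitrogen. In the alkene `C/[CH:6]=[CH:2]/CCC`, C2 carries the propyl chain and C6 the methyl group. N4-N1 drops to a single bond, and C2-C6 drops to a single bond. The product `CCC[C@H:2]1[C@H:6](C)[N:3]=[N:1][N:4]1COC` has a five-membered ring of C2, N4, N1, N3 and C6. At the saddle point the reacting atoms form a ring of five atoms. This saddle point and the minima on both sides were optimised at B3LYP-D3(BJ)/def2-SVP in the gas phase; every other level named below is a single point on those geometries. How high does the saddle point lie at each level, and how far does each value stand from that of the geometry's own level? What does the reaction energy come to at the same levels?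

Energies are given in electronic energy at B3LYP-D3(BJ)/def2-SVP in the gas phase and a barrier is counted from the separated molecules, unless something else is named. For the geometry's own level the calculation arrives at a barrier of 14.2 kcal/mol above the separated molecules, in electronic energy at B3LYP-D3(BJ)/def2-SVP in the gas phase. Next in the series comes a barrier of 20.8 kcal/mol above the separated molecules, in electronic energy at B3LYP/6-31G(d)//B3LYP-D3(BJ)/def2-SVP in the gas phase. The saddle point then stands with a barrier of 14.2 kcal/mol above the separated molecules, in electronic energy at PBE0-D3(BJ)/def2-SVP//B3LYP-D3(BJ)/def2-SVP in the gas phase. The series continues with a barrier of 18.2 kcal/mol above the separated molecules, in electronic energy at ωB97X-D/def2-SVP//B3LYP-D3(BJ)/def2-SVP in the gas phase. Two levels are left. One yields a barrier of 23.1 kcal/mol above the separated molecules, in electronic energy at M06-2X/def2-TZVP//B3LYP-D3(BJ)/def2-SVP in the gas phase. The other yields a barrier of 20.4 kcal/mol above the separated molecules, in electronic energy at ωB97M-V/def2-TZVP//B3LYP-D3(BJ)/def2-SVP in the gas phase.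

Now the reaction energies, in the same sequence of levels. The geometry's own level yields a reaction energy that comes to -31.4 kcal/mol between the separate, relaxed molecules of the two sides, in electronic energy at B3LYP-D3(BJ)/def2-SVP in the gas phase. Next comes a reaction energy that comes to -25.0 kcal/mol between the separate, relaxed molecules of the two sides, in electronic energy at B3LYP/6-31G(d)//B3LYP-D3(BJ)/def2-SVP in the gas phase. After that stands a reaction energy that comes to -38.8 kcal/mol between the separate, relaxed molecules of the two sides, in electronic energy at PBE0-D3(BJ)/def2-SVP//B3LYP-D3(BJ)/def2-SVP in the gas phase. The series continues with a reaction energy that comes to -38.8 kcal/mol between the separate, relaxed molecules of the two sides, in electronic energy at ωB97X-D/def2-SVP//B3LYP-D3(BJ)/def2-SVP in the gas phase. One of the two levels left yields a reaction energy that comes to -30.9 kcal/mol between the separate, relaxed molecules of the two sides, in electronic energy at M06-2X/def2-TZVP//B3LYP-D3(BJ)/def2-SVP in the gas phase. The other gives a reaction energy that comes to -34.4 kcal/mol between the separate, relaxed molecules of the two sides, in electronic energy at ωB97M-V/def2-TZVP//B3LYP-D3(BJ)/def2-SVP in the gas phase.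

Each barrier can now be set against the geometry's own level, in the same sequence. With B3LYP-D3(BJ)/def2-SVP as the reference, B3LYP/6-31G(d)//B3LYP-D3(BJ)/def2-SVP gives a barrier, counted from the separated molecules, that is 6.6 kcal/mol higher, in electronic energy in the gas phase. For the next level, from B3LYP-D3(BJ)/def2-SVP to PBE0-D3(BJ)/def2-SVP//B3LYP-D3(BJ)/def2-SVP the barrier, counted from the separated molecules, moves by 0.0 kcal/mol: the two values count as about the same; both barriers are in electronic energy in the gas phase. Third in line, with B3LYP-D3(BJ)/def2-SVP as the reference, ωB97X-D/def2-SVP//B3LYP-D3(BJ)/def2-SVP gives a barrier, counted from the separated molecules, that is 4.0 kcal/mol higher, in electronic energy in the gas phase. Among the two levels left, with B3LYP-D3(BJ)/def2-SVP as the reference, M06-2X/def2-TZVP//B3LYP-D3(BJ)/def2-SVP gives a barrier, counted from the separated molecules, that is 8.9 kcal/mol higher, in electronic energy in the gas phase. And for the final one, with B3LYP-D3(BJ)/def2-SVP as the reference, ωB97M-V/def2-TZVP//B3LYP-D3(BJ)/def2-SVP gives a barrier, counted from the separated molecules, that is 6.2 kcal/mol higher, in electronic energy in the gas phase.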